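Before any number, the structures: `C[C:3]#[N+:4][S-:7].C[C:9]1=[CH:8]CCC1=O>>C[C:3]1=[N:4][S:7][C@@:9]2(C)C(=O)CC[C@@H:8]12`. On the left, C3 carries a methyl group and a triple bond to N4, and N4, with its formal positive charge, is bonded to S7, with its formal negative charge. In the ring partner, C9 carries a methyl group and stands next to the carbonyl carbon, while C8 carries one hydrogen and stands next to a ring methylene. On the right, C3-C8 forms and S7-C9 forms. C8-C9 drops to a single bond, and C3-N4 is drawn double where it was drawn triple. The product as drawn holds two five-membered rings that share one bond.

The step drawn here, read from left to right, is a 1,3-dipolar cycloaddition of a nitrile sulfide to an alkene.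

What has to be known about a barrier for this step? To begin with, the level it stands at. The saddle point and the minima on both sides were optimised at B3LYP-D3(BJ)/def2-SVP, and every other level here is a single point on those geometries. Two questions stay open. Which way does the barrier shift at each other level, and by how much? And what do the barriers themselves come to? One convention comes ahead of the energies: barriers are counted from the separated molecules; unless something else is named they are given in electronic energy, in the gas phase, at B3LYP-D3(BJ)/def2-SVP.

Take the shifts, and start with a change of basis set alone. In the calculation, in electronic energy in the gas phase, the change from B3LYP-D3(BJ)/def2-SVP to B3LYP-D3(BJ)/def2-TZVP//B3LYP-D3(BJ)/def2-SVP raises the barrier, counted from the separated molecules, by 3.3 kcal/mol. What happens when that basis set stays and the functional changes? For one such level, in electronic energy in the gas phase, the change from B3LYP-D3(BJ)/def2-SVP to PBE0-D3(BJ)/def2-TZVP//B3LYP-D3(BJ)/def2-SVP raises the barrier, counted from the separated molecules, by 2.6 kcal/mol. For a second, in electronic energy in the gas phase, the change from B3LYP-D3(BJ)/def2-SVP to ωB97X-D/def2-TZVP//B3LYP-D3(BJ)/def2-SVP raises the barrier, counted from the separated molecules, by 8.1 kcal/mol. One level remains, and it differs from the starting level in both functional and basis set. There, in electronic energy in the gas phase, the change from B3LYP-D3(BJ)/def2-SVP to M06-2X/6-311+G(d,p)//B3LYP-D3(BJ)/def2-SVP raises the barrier, counted from the separated molecules, by 5.7 kcal/mol.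

A shift says nothing about where the barrier stands, so the barriers have to be asked for in their own right, in the same order. The calculation starts from a barrier of 4.4 kcal/mol in electronic energy above the separated molecules at B3LYP-D3(BJ)/def2-SVP in the gas phase. The change of basis set brings a barrier of 7.8 kcal/mol in electronic energy above the separated molecules at B3LYP-D3(BJ)/def2-TZVP//B3LYP-D3(BJ)/def2-SVP in the gas phase. Next comes a barrier of 7.0 kcal/mol in electronic energy above the separated molecules at PBE0-D3(BJ)/def2-TZVP//B3LYP-D3(BJ)/def2-SVP in the gas phase. Then stands a barrier of 12.6 kcal/mol in electronic energy above the separated molecules at ωB97X-D/def2-TZVP//B3LYP-D3(BJ)/def2-SVP in the gas phase. The last level has a barrier of 10.2 kcal/mol in electronic energy above the separated molecules at M06-2X/6-311+G(d,p)//B3LYP-D3(BJ)/def2-SVP in the gas phase.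

A barrier leaves one thing unasked: what lies between the two ends of the step? The computed answer begins with a reaction energy of -38.1 kcal/mol in electronic energy between the separate, relaxed molecules of the two sides at B3LYP-D3(BJ)/def2-SVP in the gas phase. In the same order of levels, next comes a reaction energy of -34.5 kcal/mol in electronic energy between the separate, relaxed molecules of the two sides at B3LYP-D3(BJ)/def2-TZVP//B3LYP-D3(BJ)/def2-SVP in the gas phase. After it stands a reaction energy of -44.2 kcal/mol in electronic energy between the separate, relaxed molecules of the two sides at PBE0-D3(BJ)/def2-TZVP//B3LYP-D3(BJ)/def2-SVP in the gas phase. Then comes a reaction energy of -40.6 kcal/mol in electronic energy between the separate, relaxed molecules of the two sides at ωB97X-D/def2-TZVP//B3LYP-D3(BJ)/def2-SVP in the gas phase. The last entry is a reaction energy of -40.6 kcal/mol in electronic energy between the separate, relaxed molecules of the two sides at M06-2X/6-311+G(d,p)//B3LYP-D3(BJ)/def2-SVP in the gas phase.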